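In the reaction as drawn, `C=[C:8]=[N:1]C.O=[C:5](O)[OH:9]>>C=[C:8]([N:1](C)[C:5](=O)O)[OH:9]`, a methyl group sits on N1 and a methylene end on C8, while C5 bears a carbonyl oxygen, a hydroxyl group and the hydroxyl oxygen O9.

A carbon-nitrogen bond forms, a carbon-oxygen bond forms, a carbon-oxygen bond breaks and a carbon-nitrogen double bond becomes a single bond: this step and the other members of its class, steps that start from two molecules, taken from a public data set and computed anew, share this pattern of bonds. Of a structure only the changing bonds, and which of them have an atom in common, decide on membership; 10 non-hydrogen atoms is the largest member's size.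

What are the two molecules? One is `C=[C:8]=[N:1]C`, a chain of carbon, carbon and nitrogen with two adjacent double bonds: C8 stands in the middle of it, bonded to the methylene carbon and to N1, and bears no hydrogen. The other is carbonic acid, `O=[C:5](O)[OH:9]`, with C5 at its centre.

Which bonds change, and between which atoms? The oxygen O9 passes from C5 to C8: C5-O9 breaks and C8-O9 forms. In the same step N1-C5 forms, and N1-C8 drops to a single bond. At the saddle point N1, C8, O9 and C5 stand in a ring of four atoms.

What is new in the product? C8 now bears a hydroxyl group beside its methylene end, and N1 bears a carboxyl group, built on C5, beside its methyl group.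

Electronic energies in the gas phase, barriers from the separated molecules; both levels on geometries from B3LYP-D3(BJ)/def2-SVP.

This step's barrier reads 50.5 kcal/mol at B3LYP/def2-SVP and 45.8 kcal/mol at B3LYP-D3(BJ)/def2-SVP, a move by -4.7 kcal/mol. Over 70 steps of the class, computed alike, that change has a median of -5.7 kcal/mol; its middle eight tenths run from -7.2 kcal/mol to -4.4 kcal/mol: this step lies inside that span. What to allow for on a next step of this class computed alike: 1.5 kcal/mol around the barrier at B3LYP/def2-SVP with the class's median added, as in eight of ten or more of these steps. With nothing added this step's barriers at B3LYP/def2-SVP and at B3LYP-D3(BJ)/def2-SVP lie 4.7 kcal/mol apart; once the median is added the distance is 1.0 kcal/mol (the sum: 44.8 kcal/mol): within the allowance. This step is itself among the 70 steps counted.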